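I start with the drawing: `c1ccc(-[c:5]2[n:6][cH:3][cH:11][n:7][n:10]2)cc1.CS[CH:4]=[CH2:2]>>CS[C@H:4]1[C@@H:11]2[CH:3]=[N:6][C@@:5](c3ccccc3)([N:10]=[N:7]2)[CH2:2]1`. On the left stands a six-membered ring with three nitrogens, N6, N7 and N10, and a phenyl group on C5. C5 sits between N6 and N10. C11 carries a hydrogen and sits between C3 and N7. So one reacting ring carbon bears the phenyl group and the other bears hydrogen. In the second molecule, C4 carries the sulfur with its methyl group, and C2 is the methylene end.

Now the bonds. C5-C2 forms. C11-C4 forms. So the methylene end goes to the phenyl-bearing carbon, and the sulfur-bearing carbon goes to C11. C2-C4 drops to a single bond. N10-N7 rises to a double bond, and so does N6-C3. In the product, C5 and C11 are linked by three bridges of two atoms each: N10 and N7, N6 and C3, C2 and C4.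

The step drawn here, read from left to right, is a Diels-Alder reaction of an azine with an alkene.

I have the step, so I turn to its energies. The saddle point and the minima on both sides were optimised at B3LYP-D3(BJ)/def2-SVP. Every other level here is a single point on those geometries. What is open? How high is the barrier? Where do the two sides stand against each other? What does each level give for this one saddle point?

The level is B3LYP-D3(BJ)/def2-SVP in the gas phase and the energies are given in electronic energy, unless something else is named; a barrier is counted from the separated molecules.

I begin with the geometry's own level. The calculation finds a barrier of 18.8 kcal/mol in electronic energy above the separated molecules at B3LYP-D3(BJ)/def2-SVP in the gas phase. For the two sides I note a reaction energy in electronic energy between the separate, relaxed molecules of the two sides at B3LYP-D3(BJ)/def2-SVP in the gas phase that comes to -8.1 kcal/mol.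

Next comes another level, where the saddle point carries a barrier of 30.4 kcal/mol in electronic energy above the separated molecules at B3LYP/def2-SVP//B3LYP-D3(BJ)/def2-SVP in the gas phase. The two sides are set apart by a reaction energy in electronic energy between the separate, relaxed molecules of the two sides at B3LYP/def2-SVP//B3LYP-D3(BJ)/def2-SVP in the gas phase that comes to 2.9 kcal/mol. What does the dispersion term do to the barrier? At B3LYP-D3(BJ)/def2-SVP, in electronic energy, the D3(BJ) dispersion term lowers the barrier, counted from the separated molecules, by 11.6 kcal/mol.

One level remains, and I write down a barrier of 21.3 kcal/mol in electronic energy above the separated molecules at ωB97X-D/def2-SVP//B3LYP-D3(BJ)/def2-SVP in the gas phase. Beside it goes a reaction energy in electronic energy between the separate, relaxed molecules of the two sides at ωB97X-D/def2-SVP//B3LYP-D3(BJ)/def2-SVP in the gas phase that comes to -13.8 kcal/mol. How far does this barrier lie from the one I began with? Set against B3LYP-D3(BJ)/def2-SVP, ωB97X-D/def2-SVP//B3LYP-D3(BJ)/def2-SVP raises the barrier, counted from the separated molecules, by 2.5 kcal/mol, both in electronic energy in the gas phase.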